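Let us start with what you can read straight off the two drawings. The first partner is `CC[N:5]=[N+:2]=[N-:1]`: three nitrogen atoms in a row, with an ethyl group on N5, a formal positive charge on the middle atom N2 and a formal negative charge on the end atom N1. The second partner is `C[C:7]([N+](=O)[O-])=[CH2:9]`: a carbon-carbon double bond whose one end, C7, carries both a methyl group and a nitro group, while the other end, C9, is a plain methylene end.

Now look at the product, `CC[N:5]1[N:2]=[N:1][C@@:7](C)([N+](=O)[O-])[CH2:9]1`. What has been made? N5-C9 forms and N1-C7 forms, so a ring closes. You can walk round it in the drawing: N5, N2, N1, C7, C9 and back to N5. C9-C7 drops to a single bond. The drawn double bond between N5 and N2 is gone in the product, and N5-N2 drops to a single bond. C7 now has four different neighbours, so it has become a stereocentre. The whole change, with labels, is `CC[N:5]=[N+:2]=[N-:1].C[C:7]([N+](=O)[O-])=[CH2:9]>>CC[N:5]1[N:2]=[N:1][C@@:7](C)([N+](=O)[O-])[CH2:9]1`.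

That leaves you with questions which the drawings cannot settle. Where on the way from reactants to product does the top of the energy profile lie? How high is it? How long are the two new bonds at that place, and how far has each of them come?

Two conventions are needed for the walk along the path. On bonding, by bond order is meant the Wiberg bond order in the IAO basis. On energies, unless something else is named, an energy here is an electronic energy at B3LYP-D3(BJ)/def2-SVP in the gas phase, and a barrier is counted from the complex of the two partners.

Begin at the top and keep your eye on the two gaps that have to close, the one between the ethyl-bearing nitrogen and the methylene end, and the one between the terminal nitrogen and the nitro-bearing carbon. In the calculation, 44% into the stretch of the path in which the bonds change, the electronic energy at B3LYP-D3(BJ)/def2-SVP in the gas phase stands at 17.4 kcal/mol above the complex of the two partners; N5-C9 is 2.02 Å long (bond order 0.41), N1-C7 is 2.27 Å long (0.28). Is that the saddle point itself? Yes: the transition state lies at 44% of the stretch of the path in which the bonds change. The reacting atoms form a ring of five atoms there.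

How does the calculation classify that position? Judged by how far the bond changes have come, the transition state is early. And does the path show any pause between the bond changes? Along the path the bonds change in one stage.

You may also ask where each new bond reaches its midpoint. For the first, N5-C9 is half changed at 49% of the stretch of the path in which the bonds change. For the second, N1-C7 is half changed at 61% of that stretch.

Now go to the product end of the stretch and look at the same two contacts again, this time as ring bonds. In the computed path, 97% into the stretch of the path in which the bonds change, the electronic energy at B3LYP-D3(BJ)/def2-SVP in the gas phase stands at 13.5 kcal/mol below the complex of the two partners; N5-C9 is 1.50 Å long (bond order 0.94), N1-C7 is 1.65 Å long (0.87).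

What remains is the height of the climb. The path's own geometry level yields a barrier of 17.4 kcal/mol in electronic energy above the complex of the two partners at B3LYP-D3(BJ)/def2-SVP in the gas phase. A single-point energy on the same geometries yields a barrier of 19.6 kcal/mol in electronic energy above the complex of the two partners at ωB97M-V/def2-TZVP//B3LYP-D3(BJ)/def2-SVP in the gas phase.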